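`[BH3-:6][NH3+:5].Fc1cccc([C:9](C(F)(F)F)=[O:3])c1`

Boron B6 of the amine borane `[BH3-:6][NH3+:5]` bears three hydrogens, H6 among them, and nitrogen N5 bears three, H5 among them; a formal negative charge is drawn on B6 and a formal positive charge on N5. In the ketone `Fc1cccc([C:9](C(F)(F)F)=[O:3])c1`, the carbonyl carbon C9 is double-bonded to O3 and also bonded to a trifluoromethyl group and to a benzene ring that has a fluorine atom meta to C9. The reaction as drawn is `[BH3-:6][NH3+:5].Fc1cccc([C:9](C(F)(F)F)=[O:3])c1>>[BH2:6][NH2:5].Fc1cccc([C@H:9](C(F)(F)F)[OH:3])c1`. The step drawn here, read from left to right, is a transfer of two hydrogens from an amine borane to a carbonyl group. H6 passes from boron to carbon: B6-H6 breaks and H6-C9 forms. H5 passes from nitrogen to oxygen: H5-N5 breaks and H5-O3 forms. C9-O3 drops to a single bond. H6 and H5 end on neighbouring atoms, C9 and O3, of the alcohol `[OH:3][C@H:9](c1cccc(F)c1)C(F)(F)F`, in which O3 belongs to a hydroxyl group. C9 has three bonded neighbours in the ketone and four in the alcohol: the former H6, O3, the trifluoromethyl group and the fluorinated ring. These four differ from one another, and one configuration at C9 is drawn. The other product, `[BH2:6][NH2:5]`, is drawn with no formal charges and with two hydrogens each on B6 and N5. Each barrier stands above the separated molecules; a solvent model enters by single points alone, on the geometries optimised in the gas phase; every barrier here is an electronic energy at B3LYP-D3(BJ)/def2-SVP. This step's barrier stands at 4.0 kcal/mol in a conductor-like polarizable continuum model of acetonitrile and at 5.4 kcal/mol in the SMD (solvation model based on density) continuum model of acetonitrile: the change of model shifts the barrier by +1.4 kcal/mol. Looking at all 292 counted steps of this class, the median shift of the barrier is +1.4 kcal/mol; eight of ten lie between +1.1 kcal/mol and +1.6 kcal/mol; this step, itself counted, lies within that span. Where a further step of this class comes in, add 1.4 kcal/mol to the value in the conductor-like model of acetonitrile, and the result estimates that step's barrier in the SMD model of acetonitrile, plus or minus 0.3 kcal/mol (so far does the span reach from its median); no error of a continuum model is in that margin, only the spread of the shift. For the step at hand, 4.0 kcal/mol plus 1.4 kcal/mol gives 5.4 kcal/mol, the very value computed in the SMD model of acetonitrile, to the tenth; the barrier in the conductor-like model of acetonitrile, left as it is, lies 1.4 kcal/mol from the value computed in the SMD model of acetonitrile.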